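The problem as it is set concerns the step `N[CH2:4][O:8][C@H:7](N)[OH:1]>>N[CH:7]=[O:8].N[CH2:4][OH:1]`, in which the single reactant `NCO[C@H](N)O` gives the two products `NC=O` and `NCO`. How high is the barrier, and what is the reaction energy? The convention of the answer is this: unless something else is named, an energy here is an electronic energy at B3LYP-D3/TZVP in the gas phase, and a barrier is counted from the reactant as the data set optimised it on its own. The energies are the RGD1 data set's own, at B3LYP-D3/TZVP; the set assigned the saddle point to this reaction with a trained classifier and reports no path followed from it at a DFT level; bond orders and charges are ours, at B3LYP-D3(BJ)/def2-SVP on the data set's geometries.

The solution begins with the drawn structures. In the reactant C7 bears an amino group, the hydroxyl oxygen O1 and the ether oxygen O8. The methylene carbon C4 is bonded to O8 and to an amino group of its own. On the product side C4 bears O1 as a hydroxyl group, and C7 is left with O8 alone as its oxygen. Three bonds are therefore at issue as drawn: C4-O1 forms, C4-O8 breaks, and C7-O1 breaks. The remaining link of the set, C7-O8, rises to a double bond. The four atoms O1, C4, O8 and C7 make up a ring of four at the saddle point, so the aminomethyl carbon changes its oxygen partner within one molecule.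

What would a solver without a computer make of this? The forecaster reasoned that the amino group on C4 would let that carbon take on iminium-like positive character. It reasoned that the migrating carbon therefore need not be held tightly by either oxygen, so that the new bond to O1 should still be long at the saddle point. The forecaster argued that the amino group on C7 would push electron density toward the carbon giving up O1, and that this should help the bond from C7 to O1 to stretch clearly. It expected that stretched bond to remain the shorter of the two. On the energy, the forecaster held that both amino groups should ease the step. Against this, the forecaster judged that a four-membered cyclic arrangement would force a poor angle of approach on the attacking oxygen, and that nothing external would assist the separation of charge.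

The geometry is the first question to take up. The saddle point shows lengths of 2.48 Å for C4-O1 and 2.40 Å for C4-O8 and 1.61 Å for C7-O1 at the transition state. For the forming bond, the forecast of 2.10 Å for C4-O1 came out 0.38 Å too short. For the bond from C7 to the hydroxyl oxygen, the forecast of 1.85 Å for C7-O1 came out 0.24 Å too long.

How far has each bond come? A definition is needed here: by bond order is meant the Wiberg bond order in the IAO basis, by charge the IAO charge, at B3LYP-D3(BJ)/def2-SVP on the data set's geometries. On the share of change reached, C4-O8 stands at 80% of its change in bond order at the transition state, while C7-O1 stands at 31% of its change in bond order and C4-O1 stands at 15% of its change in bond order. For the carbon being handed over the calculation gives C4-O1 with a bond order of 0.15 and C4-O8 with a bond order of 0.19. The calculation also gives C7-O8 with a bond order of 1.28. As an overall figure, on average the three forming and breaking bonds stand at 42% of their change in bond order, and this is a central transition state.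

The height of the saddle point is the remaining question. The calculation gives a barrier of 49.1 kcal/mol in electronic energy at B3LYP-D3/TZVP in the gas phase (above the reactant as the data set optimised it on its own). On this quantity, the blind forecast of 38.0 kcal/mol for the barrier in electronic energy at B3LYP-D3/TZVP in the gas phase (above the reactant as the data set optimised it on its own) came out 11.1 kcal/mol too low. For the balance between the two sides the calculation gives a reaction energy of -5.3 kcal/mol in electronic energy at B3LYP-D3/TZVP in the gas phase (between the molecules of the two sides, each as the data set optimised it on its own). The back reaction of the two products faces a reverse barrier of 54.4 kcal/mol in electronic energy at B3LYP-D3/TZVP in the gas phase (above the separate products, each as the data set optimised it on its own).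

Answer: a barrier of 49.1 kcal/mol in electronic energy at B3LYP-D3/TZVP in the gas phase (above the reactant as the data set optimised it on its own); a reaction energy of -5.3 kcal/mol in electronic energy at B3LYP-D3/TZVP in the gas phase (between the molecules of the two sides, each as the data set optimised it on its own).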